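`C/[C:9](N)=[N:5]/[C:4](C)(C)[N:8](C)C`

On C9 of the step `C/[C:9](N)=[N:5]/[C:4](C)(C)[N:8](C)C>>C[C:9](N)([N:5]=[C:4](C)C)[N:8](C)C` sit a methyl group and an amino group, and on C4 sit two methyl groups and a dimethylamino group, whose nitrogen is N8. This step is classed by the bonds that change in it: a carbon-nitrogen bond forms, a carbon-nitrogen bond breaks, a carbon-nitrogen single bond becomes a double bond and a carbon-nitrogen double bond becomes a single bond; the other members are steps that start from one molecule, taken from a public data set and computed anew, that share this pattern. Of a structure only the changing bonds, and which of them have an atom in common, decide on membership; 10 non-hydrogen atoms is the largest member's size. The reactant is an open chain with no formal charge, and its backbone runs from C9 through N5 to C4 and on to N8. N5 has a double bond to C9 and a single bond to C4. C9, with its amino group and N5, is the central carbon of an amidine, while C4 is a saturated carbon that carries two nitrogens, N5 and N8. N8 has two methyl groups and C4 as its three substituents, and neither N8 nor C4 carries a hydrogen. Along the chain, two atoms, C4 and N5, separate N8 from C9. The N8-C9 bond forms and the C4-N8 bond breaks, which passes the dimethylamino group from C4 to C9, the two carbons on either side of N5. In the same step C9-N5 drops to a single bond and C4-N5 rises to a double bond. At the saddle point C4, N5, C9 and N8 make up a ring of four atoms. The product `C[C:4](C)=[N:5][C:9](C)(N)[N:8](C)C` is new in two places: C9 now bears three nitrogens and a methyl group, all by single bonds, and C4, with its two methyl groups, is the carbon of a double bond to N5. Gas phase, electronic energies, barriers from the minimum at the reactant end of the path; the geometries come from B3LYP-D3(BJ)/def2-SVP. From B3LYP/def2-SVP to B3LYP-D3(BJ)/def2-SVP this step's barrier goes from 62.4 kcal/mol to 61.0 kcal/mol: by -1.4 kcal/mol. For that change the class's median is -0.7 kcal/mol over 116 steps computed alike; eight of ten lie between -2.3 kcal/mol and 0.0 kcal/mol; this step lies inside that span. Here the allowance outweighs the class's median move, -0.7 kcal/mol; take the barrier at B3LYP/def2-SVP of a next step computed alike and add the median of its class; the barrier at B3LYP-D3(BJ)/def2-SVP should lie within 1.6 kcal/mol of that: of the steps counted, eight of ten or more bear that out. Left as it stands, this step's 62.4 kcal/mol at B3LYP/def2-SVP lies 1.4 kcal/mol from its barrier at B3LYP-D3(BJ)/def2-SVP; the class's median added gives a sum of 61.7 kcal/mol, 0.7 kcal/mol away: within the allowance. This step is itself among the 116 steps counted.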